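What sits on the reacting atoms, straight from the drawing: `C[SiH:7](C)[O:9]/[CH:3]=[CH:2]\[CH:6]=[N:1]\c1ccc(Cl)cc1>>C[SiH:7](C)[N:1](c1ccc(Cl)cc1)/[CH:6]=[CH:2]\[CH:3]=[O:9]`. As drawn, from left to right, this step is a 1,5-shift of a silyl group from oxygen to nitrogen.

Note to self: the reactant is an open chain with one ring hanging off its nitrogen end. Si7 carries two methyl groups and one hydrogen, and its fourth bond goes to O9. O9 has one other neighbour, C3. C3 bears one hydrogen and is double-bonded to C2, which also bears one hydrogen. C2 is singly bonded to C6, and C6, again with one hydrogen, is double-bonded to N1. N1 carries the para-chlorophenyl group, with the chlorine opposite the ring carbon attached to N1. That six-membered aryl ring is the only ring in either molecule, and none of its bonds is among those that change. Stereo as drawn: O9 and C6 are cis across the double bond between C3 and C2, while the aryl group and C2 are trans across the double bond between C6 and N1.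

Now the bond changes, six in all. N1-Si7 forms. O9-Si7 breaks. C6-C2 rises to a double bond. C3-O9 rises to a double bond. N1-C6 drops to a single bond. C2-C3 drops to a single bond. Both sides are neutral and hold the same atoms.

New in the product: an aldehyde end, where O9 is double-bonded to C3 and bears no silicon, and a nitrogen, N1, that bears Si7, the aryl group and C6. N1 and C3 stand cis across the new double bond between C6 and C2.

Both barriers count from the reactant at its lowest located minimum, at B3LYP-D3(BJ)/def2-SVP, with geometries and harmonic frequencies of that level, as an ideal gas at 298.15 K and 1 atm; in this class one molecule passes through the saddle point. From electronic to Gibbs free energy a barrier adds three changes: zero-point energy, thermal enthalpy, and entropy times minus the temperature. This reaction's barrier: 7.4 kcal/mol in electronic energy, 9.2 kcal/mol in free energy; the correction is +1.8 kcal/mol. One molecule keeps its translation and nearly all its rotation: the entropy term alone comes to +2.3 kcal/mol. 46 reactions of the class are counted: their median correction is +2.3 kcal/mol, and four of five run from +1.7 kcal/mol to +3.6 kcal/mol; here it lies inside that range. Adding 2.3 kcal/mol to the electronic barrier of each of these reactions gave the one in free energy to within 1.3 kcal/mol in at least four cases in five: the margin to keep. Here: 9.7 kcal/mol by the sum, 9.2 kcal/mol by the calculation: 0.5 kcal/mol apart, inside the margin.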